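The bonds to make, read straight from `Fc1cccc([C:4]#[N+:5][S-:9])c1.CC(C)(C)[C:7]#[CH:8]>>CC(C)(C)[c:7]1[s:9][n:5][c:4](-c2cccc(F)c2)[cH:8]1`, are C4-C8 and S9-C7, and the two that have to give up their triple character are C4-N5 and C8-C7. As drawn, from left to right, this step is a 1,3-dipolar cycloaddition of a nitrile sulfide to an alkyne.

Take the nitrile sulfide, `Fc1cccc([C:4]#[N+:5][S-:9])c1`. It is a chain of three reacting atoms: C4, N5 and S9. C4 is triply bonded to N5, N5 is drawn with a formal positive charge, and S9 stands at the end of the chain with a formal negative charge. N5 carries nothing beyond C4 and S9, and S9 carries nothing beyond N5. C4 also bears the aryl group, a phenyl ring with one fluorine meta to the point of attachment. That fluorine stands out on the ring, on none of the reacting atoms.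

The alkyne, `[CH:8]#[C:7]C(C)(C)C`, is a terminal one, and its triple bond is C8-C7. C8 is the end carbon and bears a single hydrogen. C7 is the inner carbon and bears a tert-butyl group. The atom next to C7 is therefore a quaternary carbon with no hydrogen on it, and the three methyl groups lie one bond further out. The molecule has no other functional group.

Now pair the ends as the product has them. C4, the carbon end of the chain, joins C8, the alkyne carbon with the hydrogen. S9, the sulfur end, joins C7, the alkyne carbon with the tert-butyl group.

The product, `CC(C)(C)[c:7]1[cH:8][c:4](-c2cccc(F)c2)[n:5][s:9]1`, is an isothiazole, a five-membered ring of one sulfur, one nitrogen and three carbons. Walking round it from the sulfur gives S9, N5, C4, C8, C7 and back to S9. C4 keeps its aryl group, C8 keeps its hydrogen and C7 keeps its tert-butyl group. The aryl and tert-butyl groups thus stand on the two ring carbons either side of C8, the one ring carbon with a hydrogen. S9 lies between N5 and C7. C4-N5 and C8-C7 both stay in place as ring bonds of the product. The formal charges on N5 and S9 are gone as drawn. Every atom of both molecules ends up in the product, and no bond breaks outright.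

Counted from the complex of the two partners, the energies are electronic, at B3LYP-D3(BJ)/def2-SVP in the gas phase; how far a bond has come is measured by the share made of its change in Wiberg bond order from end to end of the path. 14.0 kcal/mol up to the saddle point, -74.0 kcal/mol from end to end of the path. The saddle point has C4-C8 at 2.25 Å (bond order 0.25) and S9-C7 at 2.94 Å (bond order 0.18). There the two forming bonds have come 18% of their way on the mean; in its class, 205 steps computed alike, the median is 18% and eight of ten lie between 16% and 20%: this step lies inside that span. Of these steps the half with a reaction energy of -75.4 kcal/mol or under has its saddle points at a median of 17%, the other half at 19%: in this class the bonds have come less far at the saddle points of the more downhill steps; this step is of the less downhill half. Beside two other classes computed alike, from the most downhill on, each with its median reaction energy and the median of how far the bonds have come at its saddle points: this step's class, 205 steps: -75.4 kcal/mol, 18%; a cycloreversion of a primary ozonide to a carbonyl oxide and a carbonyl compound, 32 steps: -10.1 kcal/mol, 54%; a 1,5-shift of an acyl group between the two oxygens of an enol ester of a 1,3-dicarbonyl compound, 73 steps: +0.3 kcal/mol, 50%. In this step's class the bonds have come within 2 points of the class's median in eight of ten or more of the steps: so much to allow for on a next step of the class; less far the more downhill that next step is.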